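The five-membered ring of `O=[S:4]1(=O)[CH2:1][C:5](c2ccccc2)=[C:9](c2ncco2)[CH2:3]1` holds a sulfonyl sulfur, S4, with a methylene carbon on each side of it, C1 and C3. C1 is bonded to C5, which carries a phenyl group. C3 is bonded to C9, which carries an oxazolyl group, attached through the ring carbon that lies between its oxygen and its nitrogen. C5 and C9 are joined by the double bond of the five-membered ring, so both ring substituents sit on the internal carbons and the two methylene carbons bear none.

The reaction as drawn is `O=[S:4]1(=O)[CH2:1][C:5](c2ccccc2)=[C:9](c2ncco2)[CH2:3]1>>O=[S:4]=O.c1ccc([C:5](=[CH2:1])[C:9](c2ncco2)=[CH2:3])cc1`.

As drawn, from left to right, this step is a cheletropic loss of sulfur dioxide from a 3-sulfolene to a diene.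

On the right stand sulfur dioxide, `O=[S:4]=O`, and the diene `[CH2:1]=[C:5]([C:9](=[CH2:3])c1ncco1)c1ccccc1`, with the phenyl group still on C5 and the oxazolyl group still on C9. Two bonds break, C1-S4 and C3-S4. C1-C5 rises to a double bond, C9-C3 rises to a double bond, and C5-C9 drops to a single bond.

The forecaster reasoned that the step was a pericyclic fragmentation passing through a single transition state. It expected a path in one stage with no intermediate. The forecaster judged that groups on the internal carbons would conjugate poorly with the terminal methylenes, so the developing diene should gain only modest stabilization. The barrier was expected to lie near that of an unsubstituted sulfolene, lowered slightly by the two ring groups.

To the forecaster the two carbon-sulfur bonds were not equivalent. As each bond stretched, electron density should shift toward the sulfonyl unit. Each departing carbon should acquire partially electron-poor character, and the forecaster mistakenly took that character to spread onto its neighbor and the neighbor's ring, whereas in an allyl unit it spreads to the far carbon, not the middle one. The forecaster reasoned that the phenyl group on C5 was a better donor than the oxazolyl group on C9. On that mistaken picture of where the charge spreads, the C1 end should support this shift of charge more easily, and C1-S4 was expected to stretch ahead of C3-S4 in a concerted cleavage. The forecaster reasoned that both carbon-sulfur bonds would still be partially stretched when the diene character was largely developed. It expected a central transition state.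

Turning to the calculation, the level is B3LYP-D3(BJ)/def2-SVP in the gas phase and the energies are given in electronic energy, unless something else is named; a barrier is counted from the minimum at the reactant end of the path. By bond order is meant the Wiberg bond order in the IAO basis.

Does the energy maximum sit toward the reactant side, in the middle or toward the product side of the part of the path where the bonds change? In the calculation, the transition state lies at 46% of the stretch of the path in which the bonds change. And how far have the two carbon-sulfur bonds gone there? The sulfur and its two neighbours in the ring are the place to look: at 46% of the stretch of the path in which the bonds change the electronic energy at B3LYP-D3(BJ)/def2-SVP in the gas phase is 21.0 kcal/mol above the minimum at the reactant end of the path, with C1-S4 at 2.51 Å (bond order 0.25), C3-S4 at 2.15 Å (0.44).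

The climb to that point comes out as a barrier of 21.0 kcal/mol in electronic energy above the minimum at the reactant end of the path at B3LYP-D3(BJ)/def2-SVP in the gas phase. Beside it stands a barrier of 36.4 kcal/mol in electronic energy above the minimum at the reactant end of the path at ωB97M-V/def2-TZVP//B3LYP-D3(BJ)/def2-SVP in the gas phase.

On the height of the climb: the blind forecast of 32.0 kcal/mol for the barrier in electronic energy above the minimum at the reactant end of the path at B3LYP-D3(BJ)/def2-SVP in the gas phase came out 11.0 kcal/mol too high. As for the placing of the saddle point, the blind forecast that the transition state would be central holds: judged by how far the bond changes have come, the transition state is central.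

What of the two carbon-sulfur bonds at the saddle point, taken against each other? C1-S4 is further along than C3-S4 at the transition state. For each of them the calculation also locates the midpoint of its change: C1-S4 is half changed at 35% of the stretch of the path in which the bonds change, and C3-S4 is half changed at 51% of that stretch. The blind forecast that C1-S4 would change before C3-S4 along the path has the numbers leaning its way: they put C1-S4 ahead, though not by enough on every measure for a firm call.

Following the same two bonds onward, the path reaches a second point of interest, where the distances and bond orders can be set against those of the saddle point: at 98% of the stretch of the path in which the bonds change the electronic energy at B3LYP-D3(BJ)/def2-SVP in the gas phase is 9.4 kcal/mol above the minimum at the reactant end of the path, with C1-S4 at 3.15 Å (bond order 0.02), C3-S4 at 2.86 Å (0.06).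

At 98% of that stretch the path is not yet at its end: the energy there lies 12.0 kcal/mol above the minimum at the product end of the path. The step has a reaction energy of -2.6 kcal/mol in electronic energy between the minima at the two ends of the path at B3LYP-D3(BJ)/def2-SVP in the gas phase.

The blind forecast that the path would run in one stage holds: along the path the bonds change in one stage. Oxidised sulfur needs a larger basis than def2-SVP. This step's reaction energy is better taken from ωB97M-V/def2-TZVP, which on the same geometries gives +9.8 kcal/mol. In electronic energy the step is therefore uphill, not downhill.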